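For the step `Fc1c(F)c(F)c(/[CH:4]=[CH:6]\[O:9][CH2:3][CH:7]=[CH2:2])c(F)c1F>>Fc1c(F)c(F)c([C@H:4]([CH2:2][CH:7]=[CH2:3])[CH:6]=[O:9])c(F)c1F`, how high is the barrier, how long are the two bonds that form and break at the transition state, and where on the path does that transition state stand?

Seeing the structures, the forecaster thought that the pentafluorophenyl ring on C4 would matter. The step drawn here, read from left to right, is a Claisen-type [3,3]-sigmatropic rearrangement of an allyl vinyl or allyl aryl ether, sulfide or amine.

The drawn structures fix the atoms to follow. In the reactant, C4 carries the ring and is joined by a double bond to C6. C6 is bonded to O9, O9 to the methylene carbon C3, C3 to C7, and C7 by a double bond to the terminal carbon C2. In the product, C4 carries the ring, the aldehyde carbon C6 and the methylene carbon C2, and the carbon-carbon double bond now lies between C7 and C3. The bond C4-C2 forms and the bond O9-C3 breaks. In the same step C6-O9 rises to a double bond, C3-C7 rises to a double bond, C4-C6 drops to a single bond and C7-C2 drops to a single bond.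

The forecaster reasoned that the ring would make C4 relatively electron-poor. It reasoned that this polarisation would suit bond formation from C4 to C2 and would pull O9 toward the carbonyl. It expected a small cost from the ring losing its conjugation with the double bond of the vinyl ether. The forecaster argued that conjugation of the ring with the forming carbonyl system would ease the barrier, a mistaken premise, since C4 becomes a saturated carbon that separates the ring from the new carbonyl. It also expected partial negative charge near the perfluorinated ring to be stabilised. For the geometry, the forecaster pictured a stretched carbon-oxygen bond and an even more stretched carbon-carbon bond at the transition state. The forecaster reasoned that the electron-poor ring should let the breaking of O9-C3 run ahead of the forming of C4-C2. The forecaster weighed the energy released in forming the carbonyl and concluded that the transition state would be central.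

Now to the calculation. Here the level is ωB97M-V/def2-TZVP//B3LYP-D3(BJ)/def2-SVP in the gas phase, energies are told in electronic energy and a barrier is measured from the minimum at the reactant end of the path, save where something else is named. The path runs in one stage. The saddle point is a chair: the six atoms of the ring in which the bonds form and break lie roughly as in the chair form of cyclohexane.

The height of the climb comes next. Keeping the structures of the saddle point and of the minima on both sides as B3LYP-D3(BJ)/def2-SVP gave them, the barrier in electronic energy above the minimum at the reactant end of the path in the gas phase is 26.9 kcal/mol at B3LYP-D3(BJ)/def2-SVP, 30.4 kcal/mol at B3LYP/6-31G(d), 33.0 kcal/mol at ωB97X-D/6-311+G(d,p), 34.5 kcal/mol at ωB97X-D/def2-SVP and 33.3 kcal/mol at ωB97M-V/def2-TZVP. The blind forecast of 27.0 kcal/mol for the barrier in electronic energy above the minimum at the reactant end of the path at ωB97M-V/def2-TZVP//B3LYP-D3(BJ)/def2-SVP in the gas phase turned out 6.3 kcal/mol too low. The step closes with a reaction energy that comes to -15.2 kcal/mol in electronic energy between the minima at the two ends of the path at ωB97M-V/def2-TZVP//B3LYP-D3(BJ)/def2-SVP in the gas phase.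

The geometry of the saddle point answers the question of the two bonds. For the ether bond, the optimised structures give O9-C3 at 1.43 Å at the reactant end of the path and then O9-C3 at 2.02 Å at the transition state. The forecast of 1.92 Å for O9-C3 turned out 0.10 Å too short, which counts as a hit. For the new carbon-carbon bond, the computed path has C4-C2 at 1.55 Å at the product end of the path, and the saddle point has C4-C2 at 2.42 Å at the transition state. The forecast of 2.22 Å for C4-C2 turned out 0.20 Å too short.

The position of the transition state is read from the bond orders. By bond order is meant the Wiberg bond order in the IAO basis, by charge the IAO charge, at B3LYP-D3(BJ)/def2-SVP. The two bonds that form and break stand at an O9-C3 bond order of 0.35 at the transition state and a C4-C2 bond order of 0.28. Around the ring, the calculation has a C6-O9 bond order of 1.47 and a C3-C7 bond order of 1.43. Beside them stand a C4-C6 bond order of 1.41 and a C7-C2 bond order of 1.52. O9-C3 has made 62% of its change in bond order, and C4-C2 has made 29% of its change in bond order. On average the two forming and breaking bonds stand at 46% of their change in bond order, and the saddle point has a synchronicity of 0.64 at the transition state. The blind forecast that the transition state would be central holds: the transition state is central.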